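Which bonds change in this step, and between which atoms?

Let us read the groups on the reacting atoms straight off the drawing: `[CH2:3]=[O+:5][O-:1].Fc1cc(F)cc(C[OH:2])c1>>Fc1cc(F)cc(C[O:2][CH2:3][O:5][OH:1])c1`. As drawn, from left to right, this step is an addition of the O-H bond of a single water or alcohol molecule across a carbonyl oxide, computed in the gas phase.

On the left stand two molecules. The carbonyl oxide `[CH2:3]=[O+:5][O-:1]` is a chain of three heavy atoms: C3 carries two hydrogens and a double bond to O5, O5 bears the formal positive charge, and the terminal O1 bears the formal negative charge. The alcohol `[OH:2]Cc1cc(F)cc(F)c1` has its hydroxyl oxygen O2, with H2 on it, attached to a methylene carbon. That methylene sits on a benzene ring with two fluorines, each meta to the ring carbon that bears the methylene. On the right stands one neutral molecule, `[OH:1][O:5][CH2:3][O:2]Cc1cc(F)cc(F)c1`. The new neighbour of C3 is O2: C3-O2 forms. C3-O5 drops to a single bond. H2 passes from O2 to O1: O2-H2 breaks and O1-H2 forms. O1 now ends a hydroperoxide group, and O2 is an ether oxygen between C3 and the methylene on the ring.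

A reaction energy is the difference between the separate, relaxed molecules of the two sides; the geometries come from B3LYP-D3(BJ)/def2-SVP and stay the same at both levels; electronic energies in the gas phase are used throughout. This step's reaction energy reads -55.7 kcal/mol at B3LYP-D3(BJ)/def2-SVP and -49.4 kcal/mol at B3LYP-D3(BJ)/def2-TZVP; that is a shift of +6.3 kcal/mol. In this class, with 95 steps counted, the median shift is +8.8 kcal/mol, with eight of ten between +6.6 kcal/mol and +10.3 kcal/mol; this step is among those counted and lies under that span. Given a further step of the class, the estimate of the reaction energy at B3LYP-D3(BJ)/def2-TZVP is the value at B3LYP-D3(BJ)/def2-SVP plus 8.8 kcal/mol, with a margin of 2.2 kcal/mol, that span's farthest reach from its median; it is the shift's spread that the margin measures: how near either level comes to the true value is another matter. Worked on this step, -55.7 kcal/mol plus 8.8 kcal/mol makes -46.9 kcal/mol, where B3LYP-D3(BJ)/def2-TZVP gives -49.4 kcal/mol; the two values lie 2.5 kcal/mol apart, outside the margin.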